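The one bond that has to break in `C[C@@H:4]1[C:6](=O)[CH:9]=[C:8]1C=O>>C/[CH:4]=[C:8](\C=O)[CH:9]=[C:6]=O` is C6-C4, and the drawing shows no new bond between atoms that start apart. Around it the drawn bonds shift. C9-C8 drops to a single bond. C8-C4 rises to a double bond. C6-C9 rises to a double bond. The reactant is a four-membered ring with a ring ketone at C6, a methyl group on C4 and a formyl group on C8. In the product the methyl group and the formyl group stay on C4 and C8, and C6 ends as the ketene carbon with its oxygen.

The step drawn here, read from left to right, is an electrocyclic ring opening of a cyclobutenone to a vinylketene.

For anyone planning around this step, the question is plain: how high is the barrier? And which number does one quote, when one saddle point can be given as several energies? Does the figure move when vibrations, heat and the standard state come into the count?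

The level is ωB97M-V/def2-TZVP//B3LYP-D3(BJ)/def2-SVP in the gas phase, the energies are given in electronic energy and a barrier is counted from the reactant at its lowest located minimum, unless something else is named. On that count the calculation gives a barrier of 28.3 kcal/mol at ωB97M-V/def2-TZVP//B3LYP-D3(BJ)/def2-SVP in the gas phase, in electronic energy, above the reactant at its lowest located minimum.

Zero-point energy is the vibrational energy that a molecule keeps even at absolute zero. With that term counted in, the step shows a barrier of 26.3 kcal/mol at ωB97M-V/def2-TZVP//B3LYP-D3(BJ)/def2-SVP in the gas phase, in electronic energy with zero-point energy, above the reactant at its lowest located minimum. Read as a correction, going from electronic energy to electronic energy with zero-point energy at B3LYP-D3(BJ)/def2-SVP in the gas phase lowers the barrier, counted from the reactant at its lowest located minimum, by 2.0 kcal/mol.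

The next kind of energy is enthalpy, and here the saddle point sits at a barrier of 26.4 kcal/mol at ωB97M-V/def2-TZVP//B3LYP-D3(BJ)/def2-SVP in the gas phase, in enthalpy, above the reactant at its lowest located minimum. As a correction, going from electronic energy to enthalpy at B3LYP-D3(BJ)/def2-SVP in the gas phase lowers the barrier, counted from the reactant at its lowest located minimum, by 1.9 kcal/mol.

Taking the plain harmonic treatment, a chemist reads a barrier of 26.1 kcal/mol at ωB97M-V/def2-TZVP//B3LYP-D3(BJ)/def2-SVP in the gas phase, in free energy (harmonic, 1 atm), above the reactant at its lowest located minimum. As a correction, going from electronic energy to free energy (harmonic, 1 atm) at B3LYP-D3(BJ)/def2-SVP in the gas phase lowers the barrier, counted from the reactant at its lowest located minimum, by 2.2 kcal/mol. The treatment of the low modes is the next thing to change, and that version of free energy stands at a barrier of 26.1 kcal/mol at ωB97M-V/def2-TZVP//B3LYP-D3(BJ)/def2-SVP in the gas phase, in free energy (low modes after Grimme, 1 atm), above the reactant at its lowest located minimum.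

The standard state remains. Harmonic free energy on the molar scale comes to a barrier of 26.1 kcal/mol at ωB97M-V/def2-TZVP//B3LYP-D3(BJ)/def2-SVP in the gas phase, in free energy (harmonic, 1 M), above the reactant at its lowest located minimum. Free energy with the low modes treated, on that scale, comes to a barrier of 26.1 kcal/mol at ωB97M-V/def2-TZVP//B3LYP-D3(BJ)/def2-SVP in the gas phase, in free energy (low modes after Grimme, 1 M), above the reactant at its lowest located minimum.

The path ends with a -1.4 kcal/mol reaction energy at ωB97M-V/def2-TZVP//B3LYP-D3(BJ)/def2-SVP in the gas phase, in electronic energy, between the minima at the two ends of the path. The two minima also show a -4.6 kcal/mol reaction energy at B3LYP-D3(BJ)/def2-SVP in the gas phase, in electronic energy, between the minima at the two ends of the path.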